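What happens to this ring with two neighbouring nitrogens, and how far does its barrier depend on the calculation? Begin with the groups on and beside the reacting atoms, which you can read straight off the reaction as drawn: `CC(=O)OC[C:5]1=[CH:8][C@@H:3](C)[N:1]=[N:2][CH2:9]1>>CC(=O)OC[C:5](/[CH:8]=[CH:3]/C)=[CH2:9].[N:1]#[N:2]`. As drawn, from left to right, this step is a retro-Diels-Alder loss of dinitrogen from a 3,6-dihydropyridazine to a diene.

The reactant is a six-membered ring of C5, C8, C3, N1, N2 and C9. A double bond joins N1 and N2, and another double bond joins C5 and C8. C3 is a stereocentre: it bears a methyl group and one hydrogen, and its ring neighbours are N1 and C8. C9 is a methylene carbon between N2 and C5, with two hydrogens and no other substituent. C5 carries the side chain, a methylene group linked through oxygen to an acetyl group, and C8 bears one hydrogen. Neither nitrogen bears a hydrogen or a substituent: each has the other nitrogen and one ring carbon as neighbours.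

Now the bonds. C3-N1 breaks and C9-N2 breaks. These are the two bonds that tie the nitrogens to the carbons, and N2-N1 rises to a triple bond in the departing dinitrogen. In the carbon frame, C3-C8 rises to a double bond, C5-C9 rises to a double bond, and C8-C5 drops to a single bond.

What is new in the organic product is an open chain with two double bonds: C9 is now a terminal methylene, and C3 bears the methyl group and one hydrogen, drawn trans to C5 across the new double bond. The ester side chain on C5 stays as it was.

The geometries come from B3LYP-D3(BJ)/def2-SVP; the barriers, electronic energies in the gas phase, count from the reactant at its lowest located minimum. +1.1 kcal/mol: by so much this step's barrier moves from M06-2X/def2-TZVP, 11.1 kcal/mol, to ωB97M-V/def2-TZVP, 12.2 kcal/mol. That move has a median of +1.1 kcal/mol in its class (326 steps computed alike) and runs from +0.9 kcal/mol to +1.5 kcal/mol in eight of ten: this step lies inside that span. Add the class's median to a barrier at M06-2X/def2-TZVP: in eight of ten or more of these steps the sum lay within 0.4 kcal/mol of the barrier at ωB97M-V/def2-TZVP; on a next step of the class allow for as much. On this step itself 11.1 kcal/mol with the median added gives 12.2 kcal/mol, 0.0 kcal/mol from the 12.2 kcal/mol at ωB97M-V/def2-TZVP: within that allowance.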